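`C[C:9]1=[CH:3][C@H:5]2[C:11](=O)[O:1][C@@H:8]1[CH:6]=[C:10]2c1ccco1`

Read as drawn, the reactant carries a methyl group on C9 and a furan ring on C10. C9 is bonded to the bridgehead C8, and C10 to the bridgehead C5. Between these two bridgeheads runs a bridge of two atoms: O1, bonded to C8, and the carbonyl carbon C11, bonded to C5. As drawn, the step is `C[C:9]1=[CH:3][C@H:5]2[C:11](=O)[O:1][C@@H:8]1[CH:6]=[C:10]2c1ccco1>>C[c:9]1[cH:3][cH:5][c:10](-c2ccco2)[cH:6][cH:8]1.O=[C:11]=[O:1]`. As drawn, from left to right, this step is a retro-Diels-Alder loss of carbon dioxide from the bicyclic adduct of a 2-pyrone and an alkyne. Two bonds break, C5-C11 and C8-O1. The bridge leaves as `O=C=O`, and the carbocycle that bore it ends as the benzene ring of `Cc1ccc(-c2ccco2)cc1`.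

From these structures, the forecaster reasoned that the height of the barrier should depend on how far the bridge bonds must stretch before the new ring and the departing carbon dioxide begin to pay back. It expected the stability of that small molecule and the emerging benzene ring to ease the climb. It also expected the reaction to run strongly downhill, because two molecules should form from one and a benzene ring and carbon dioxide should appear.

For the numbers that follow, barriers are counted from the reactant at its lowest located minimum; unless something else is named they are given in electronic energy, in the gas phase, at ωB97M-V/def2-TZVP//B3LYP-D3(BJ)/def2-SVP. The calculation places the saddle point at a barrier in electronic energy above the reactant at its lowest located minimum at ωB97M-V/def2-TZVP//B3LYP-D3(BJ)/def2-SVP in the gas phase that comes to 20.4 kcal/mol. As to the height of this saddle point, the blind forecast of 25.0 kcal/mol for the barrier in electronic energy above the reactant at its lowest located minimum at ωB97M-V/def2-TZVP//B3LYP-D3(BJ)/def2-SVP in the gas phase came out 4.6 kcal/mol too high.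

The bare electronic energy is the first rung of a ladder of energies. Zero-point energy is the vibrational energy that a molecule retains even in its lowest vibrational level. With that term included, the saddle point stands at a barrier in electronic energy with zero-point energy above the reactant at its lowest located minimum at ωB97M-V/def2-TZVP//B3LYP-D3(BJ)/def2-SVP in the gas phase that comes to 18.7 kcal/mol. The next rung has a barrier in enthalpy above the reactant at its lowest located minimum at ωB97M-V/def2-TZVP//B3LYP-D3(BJ)/def2-SVP in the gas phase that comes to 18.8 kcal/mol. The harmonic treatment then yields a barrier in free energy (harmonic, 1 atm) above the reactant at its lowest located minimum at ωB97M-V/def2-TZVP//B3LYP-D3(BJ)/def2-SVP in the gas phase that comes to 18.4 kcal/mol. The treatment of low modes and the change of standard state bring a barrier in free energy (low modes after Grimme, 1 M) above the reactant at its lowest located minimum at ωB97M-V/def2-TZVP//B3LYP-D3(BJ)/def2-SVP in the gas phase that comes to 18.5 kcal/mol.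

The structures can also be kept while the method changes. Across the methods, on the geometries optimised at B3LYP-D3(BJ)/def2-SVP, the saddle point's and those of the minima on both sides, the barrier in electronic energy above the reactant at its lowest located minimum in the gas phase comes to 15.1 kcal/mol at B3LYP-D3(BJ)/def2-SVP, 21.1 kcal/mol at M06-2X/def2-TZVP, 18.9 kcal/mol at PBE0-D3(BJ)/def2-SVP, 17.8 kcal/mol at PBE0-D3(BJ)/def2-TZVP and 20.4 kcal/mol at ωB97M-V/def2-TZVP.

The continuum models come last. Going from the gas phase to a conductor-like polarizable continuum model of acetonitrile at B3LYP-D3(BJ)/def2-SVP, in electronic energy, lowers the barrier, counted from the reactant at its lowest located minimum, by 1.8 kcal/mol, while going from the gas phase to a conductor-like polarizable continuum model of toluene at B3LYP-D3(BJ)/def2-SVP, in electronic energy, moves the barrier, counted from the reactant at its lowest located minimum, by 0.9 kcal/mol, which counts as about the same.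

The path closes on a -45.5 kcal/mol reaction energy in electronic energy between the minima at the two ends of the path at ωB97M-V/def2-TZVP//B3LYP-D3(BJ)/def2-SVP in the gas phase. The separated molecules have a -40.8 kcal/mol reaction energy in electronic energy between the separate, relaxed molecules of the two sides at ωB97M-V/def2-TZVP//B3LYP-D3(BJ)/def2-SVP in the gas phase. The blind forecast of -52.0 kcal/mol for the reaction energy in electronic energy between the separate, relaxed molecules of the two sides at ωB97M-V/def2-TZVP//B3LYP-D3(BJ)/def2-SVP in the gas phase came out 11.2 kcal/mol too low.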